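`FC(F)c1ccc[n:5][c:8]1[N:2]=[N+:9]=[N-:4]`

A: Start with the left side as drawn. C8 carries the azide chain through N2, and the chain runs on through N9 to the terminal N4. C8 is also bonded to the ring nitrogen N5, and the ring carbon on the other side of C8 bears the difluoromethyl group.

B: Write out the whole step.

A: `FC(F)c1ccc[n:5][c:8]1[N:2]=[N+:9]=[N-:4]>>FC(F)c1ccc[n:5]2[n:4][n:9][n:2][c:8]12`.

B: What is new on the right?

A: N5-N4 is the new bond. The product has a five-membered ring fused to the six-membered ring.

As drawn, from left to right, this step is an azide-tetrazole ring closure.

B: What would one expect from these structures alone?

A: The forecaster reasoned that the lone pair on N5 would attack N4. The forecaster argued that the difluoromethyl group would draw electron density away from N5 through the sigma framework. That should make N5 a weaker nucleophile and should nudge the barrier upward. The electron-poor pyridine ring should also leave N5 a moderate nucleophile.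

B: And the energy of the whole step?

A: The forecaster expected the new fused ring and the lost charge separation to make the closure mildly exothermic. The forecaster reasoned that the electron-poor ring and the substituent would keep that gain small.

B: Then let us have the climb.

A: Energies are given in electronic energy at ωB97M-V/def2-TZVP//B3LYP-D3(BJ)/def2-SVP in the gas phase, unless something else is named, and a barrier is counted from the reactant at its lowest located minimum. The calculation gives a 19.9 kcal/mol barrier in electronic energy above the reactant at its lowest located minimum at ωB97M-V/def2-TZVP//B3LYP-D3(BJ)/def2-SVP in the gas phase. The blind forecast of 21.0 kcal/mol for the barrier in electronic energy above the reactant at its lowest located minimum at ωB97M-V/def2-TZVP//B3LYP-D3(BJ)/def2-SVP in the gas phase lies 1.1 kcal/mol over the calculated value and counts as a hit.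

B: The path itself begins at a minimum of its own. What does that start give?

A: There we have a 19.9 kcal/mol barrier in electronic energy above the minimum at the reactant end of the path at ωB97M-V/def2-TZVP//B3LYP-D3(BJ)/def2-SVP in the gas phase.

B: What happens on the same geometries with other methods?

A: Keeping the structures of the saddle point and of the minima on both sides as B3LYP-D3(BJ)/def2-SVP gave them, the barrier in electronic energy above the reactant at its lowest located minimum in the gas phase is 20.3 kcal/mol at B3LYP-D3(BJ)/def2-SVP, 23.4 kcal/mol at M06-2X/def2-TZVP, 20.5 kcal/mol at PBE0-D3(BJ)/def2-SVP, 21.3 kcal/mol at ωB97X-D/def2-TZVP and 19.9 kcal/mol at ωB97M-V/def2-TZVP.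

B: How far do two of those move against the geometry's own method?

A: Going from B3LYP-D3(BJ)/def2-SVP to M06-2X/def2-TZVP//B3LYP-D3(BJ)/def2-SVP, in electronic energy in the gas phase, raises the barrier, counted from the reactant at its lowest located minimum, by 3.1 kcal/mol. Going from B3LYP-D3(BJ)/def2-SVP to PBE0-D3(BJ)/def2-SVP//B3LYP-D3(BJ)/def2-SVP, in electronic energy in the gas phase, moves the barrier, counted from the reactant at its lowest located minimum, by 0.2 kcal/mol, which counts as about the same.

B: Where does the step lead?

A: The path closes with a -3.8 kcal/mol reaction energy in electronic energy between the minima at the two ends of the path at ωB97M-V/def2-TZVP//B3LYP-D3(BJ)/def2-SVP in the gas phase.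

B: And for the two molecules taken apart and relaxed?

A: They come to a -3.8 kcal/mol reaction energy in electronic energy between the separate, relaxed molecules of the two sides at ωB97M-V/def2-TZVP//B3LYP-D3(BJ)/def2-SVP in the gas phase.

B: What does the geometry's own method say about the ends of the path?

A: It has a 1.8 kcal/mol reaction energy in electronic energy between the minima at the two ends of the path at B3LYP-D3(BJ)/def2-SVP in the gas phase. The blind forecast of -4.0 kcal/mol for the reaction energy in electronic energy between the separate, relaxed molecules of the two sides at ωB97M-V/def2-TZVP//B3LYP-D3(BJ)/def2-SVP in the gas phase lies 0.2 kcal/mol under the calculated value and counts as a hit.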